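At the reactant end of the path, before any bond has started to change, the molecule is the open chain `C=C(CCC)C(=[N+]=[N-])C(=O)OC`, and the other end of the path is the ring compound `CCCC1=C(C(=O)OC)N=NC1`. With labels on the reacting atoms, the reaction reads `CCC[C:1](=[CH2:7])[C:9](C(=O)OC)=[N+:6]=[N-:2]>>CCC[C:1]1=[C:9](C(=O)OC)[N:6]=[N:2][CH2:7]1`. The step drawn here, read from left to right, is a 1,5-electrocyclisation of a vinyldiazo compound to a 3H-pyrazole.

In the reactant, five atoms form one unbranched run: C7, C1, C9, N6, N2. C7 is a terminal methylene carbon bearing two hydrogens, and a double bond joins it to C1. C1 carries a straight propyl chain and is singly bonded to C9. C9 carries the ester group, a methyl ester attached through its carbonyl carbon, and it is also the carbon of the diazo group: one double bond runs from C9 to N6 and another from N6 to N2, with a formal positive charge on N6 and a formal negative charge on N2. Neither C1 nor C9 bears a hydrogen. The two ends of the run are thus the methylene carbon C7 and the terminal nitrogen N2, and these are the atoms that meet.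

The one new bond is C7-N2, which closes the ring. C7-C1 and C9-N6 each drop to a single bond, and C1-C9 rises to a double bond. N6-N2 is drawn as a double bond in both structures. The product is drawn neutral, with the formal charges on N6 and N2 gone. None of the four links of the run breaks, so the five atoms stay connected in their original sequence, and one further link joins the two ends.

The product ring has five members: C1, C9, N6, N2 and C7. The substituents stay on their carbons, the propyl chain on C1 and the ester group on C9, and these two carbons now form the ring double bond. C7 is a ring methylene carbon with its two hydrogens, placed between C1 and N2. C9 remains bonded to N6, and the two ring nitrogens are joined to each other and carry neither hydrogen nor substituent. How far has the forming bond C7-N2 come at the saddle point of this path?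

Energies are electronic, at B3LYP-D3(BJ)/def2-SVP in the gas phase, counted from the minimum at the reactant end of the path; how far a bond has come means the share made of its change in Wiberg bond order between the path's two ends. The step has a barrier of 25.1 kcal/mol and a reaction energy of -5.5 kcal/mol. The saddle point has C7-N2 at 2.16 Å (bond order 0.45). There the forming bond has come 41% of its way; in its class, 58 steps computed alike, the median is 41% and eight of ten lie between 38% and 43%: this step lies inside that span. These steps split at their median reaction energy, -2.4 kcal/mol: the half with the lower reaction energies has its saddle points at a median of 40%, the other half at 42%: in this class the bonds have come less far at the saddle points of the steps with the lower reaction energies; this step is of the half with the lower reaction energies. Three classes, computed alike and ordered by their median reaction energies, each with that median and, behind it, the median of how far the bonds have come at its saddle points: 123 steps of the kind a 1,3-dipolar cycloaddition of an azomethine ylide to an alkyne: -67.2 kcal/mol, 21%; 174 steps of the kind a 6 pi electrocyclic ring closure: -22.7 kcal/mol, 40%; this step's own class, 58 steps: -2.4 kcal/mol, 41%. At the more reliable ωB97M-V/def2-TZVP the median reaction energy for this step's class would be about -9 kcal/mol in place of -2.4 kcal/mol.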